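Bonds to be made and broken are read from the labels of `C[C:1](=[CH2:4])[CH-:3][N+:7]#[C:8]c1cccc(F)c1>>C[C:1]1=[CH:3][N:7]=[C:8](c2cccc(F)c2)[CH2:4]1`: C8-C4 is the bond to be made, and every pair of atoms bonded in the reactant is still bonded in the product. As drawn, from left to right, this step is a 1,5-electrocyclisation of a C-vinyl nitrile ylide. The reactant `[CH2:4]=[C:1](C)[CH-:3][N+:7]#[C:8]c1cccc(F)c1` has its reacting atoms in an open chain, C4, C1, C3, N7, C8, and carries two formal charges: a negative one on C3, which bears one hydrogen atom, and a positive one on N7. C8 is the carbon of the triple bond C8-N7 and carries a phenyl ring with a fluorine atom meta to the point of attachment. C4 is the methylene end of the double bond C1-C4, and C1 bears a methyl group. The product `C[C:1]1=[CH:3][N:7]=[C:8](c2cccc(F)c2)[CH2:4]1` is an isomer of the reactant, a five-membered ring of C1, C3, N7, C8 and C4 with no formal charges. The new bond C8-C4 closes this ring and makes C4 a saturated ring carbon with two hydrogen atoms. On the product side C1-C4 drops to a single bond and C3-C1 rises to a double bond. C8-N7, a triple bond on the reactant side, is a double bond on the product side. In this class one molecule becomes another; energies, geometries and harmonic frequencies alike come from B3LYP-D3(BJ)/def2-SVP, gas phase; the two reaction energies told here are taken between the reactant and the product, each at its lowest located minimum, as the product side's energy less the reactant side's. The electronic reaction energy of this step, -43.0 kcal/mol, becomes -41.1 kcal/mol with zero-point energy: the correction amounts to +1.9 kcal/mol. The correction is a change in zero-point energy, the energy that every vibration keeps even at absolute zero: no molecule is gained or lost here, so the correction reflects stiffer or softer vibrations, not more or fewer of them. Class aside, over 14,077 computed steps in which one molecule becomes another, none larger than 26 non-hydrogen atoms, the median correction is 0.0 kcal/mol, four in five from -0.9 kcal/mol to +1.8 kcal/mol; where no class is known, nothing is added to the electronic reaction energy; keep a margin of 1.8 kcal/mol. Narrowed to this class (99 counted steps) the median correction is +1.9 kcal/mol and four in five fall between +1.6 kcal/mol and +2.1 kcal/mol; the step told here stands inside that range. The finer rule puts the reaction energy with zero-point energy of a further step of the class at its electronic reaction energy plus 1.9 kcal/mol, margin 0.3 kcal/mol, that range's farthest reach from its median; the two margins come from how far the corrections scatter; the error of the level itself is in neither. Worked on this step, the rule by the count of molecules keeps -43.0 kcal/mol; computed: -41.1 kcal/mol; 1.9 kcal/mol apart, outside the count's margin of 1.8 kcal/mol. The class's rule on this step: -43.0 kcal/mol plus 1.9 kcal/mol gives -41.1 kcal/mol, which is the computed value to the tenth; here the class's rule comes nearer. On the same geometries the more reliable ωB97M-V/def2-TZVP gives this step an electronic reaction energy of -50.4 kcal/mol.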